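Start with the drawing and with what sits on the reacting atoms: `[N-:1]=[N+:6]=[O:4].COC(=O)[C:9](NC(C)=O)=[CH2:2]>>COC(=O)[C@:9]1(NC(C)=O)[N:1]=[N:6][O:4][CH2:2]1`. As drawn, from left to right, this step is a 1,3-dipolar cycloaddition of nitrous oxide to an alkene.

What do you see on the alkene? Its double bond joins C2 to C9. C2 is a bare methylene end, with two hydrogens and no substituent. C9 carries both substituents: a methyl ester group, bonded through its carbonyl carbon, and an amide nitrogen that bears one hydrogen and an acetyl group. C9 itself holds no hydrogen.

And the other molecule? Nitrous oxide is a chain of three atoms, N1, N6 and O4, drawn with a double bond on either side of N6. N6 carries the formal positive charge and N1 the formal negative one, while O4 has no formal charge. Neither end of this chain holds a substituent.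

Which bonds must change? Two bonds form between the molecules: O4-C2 and N1-C9. Read the pairing off the labels, and you see the oxygen end of the chain joined to the methylene end of the alkene, and the nitrogen end joined to the carbon with the ester and amide groups. Inside the alkene, C2-C9 drops to a single bond. Inside the chain, O4-N6 drops to a single bond. N1 and N6 are joined by a double bond in the drawing on both sides of the arrow. At the saddle point the reacting atoms form a ring of five atoms.

What is new in the product? A five-membered ring, closed by the two new bonds, with no formal charge left on N1 or N6. C9 now bears four different groups, and the drawing gives it a defined configuration. C2 now bears O4 beside its two hydrogens.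

In this class two molecules meet at the saddle point; level, geometries and harmonic frequencies: B3LYP-D3(BJ)/def2-SVP; ideal gases, 298.15 K, 1 atm each; barriers count from the separated molecules. A Gibbs free energy of activation adds to the electronic barrier the changes in zero-point energy, thermal enthalpy and, times minus the temperature, entropy. 26.3 kcal/mol in electronic energy, 38.7 kcal/mol in free energy: a correction of +12.4 kcal/mol. The entropy term alone comes to +12.6 kcal/mol: at the saddle point two molecules move as one unit, and free motion has turned into vibration. Four in five of 76 counted reactions of the class show a correction from +11.7 kcal/mol to +12.3 kcal/mol, median +12.0 kcal/mol; here it lies over that range. For a further reaction of the class: its electronic barrier plus 12.0 kcal/mol, margin 0.3 kcal/mol: enough in at least four of five counted reactions. For this reaction the sum is 38.3 kcal/mol, the computed barrier 38.7 kcal/mol: a gap of 0.4 kcal/mol, outside the margin.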